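`F[C:2]F.C[C:5](Br)=[CH2:4]>>C[C@:5]1(Br)[C:2](F)(F)[CH2:4]1` and `F[C:2]F.COC[C:5](C)=[CH2:4]>>COC[C@@:5]1(C)[C:2](F)(F)[CH2:4]1`.

One class holds both reactions shown: taken from left to right as drawn, either one is an addition of a singlet carbene to an alkene (cyclopropanation).

A single group separates the two reactions: the bromo member carries a bromine atom on C5 where the methoxymethyl member carries a methoxymethyl group. On the left-hand side of each reaction stand two separate molecules: difluorocarbene, with C2 bearing the two fluorine atoms, and an alkene with a terminal methylene carbon, C4, double-bonded to C5, which also bears a methyl group. The right-hand side of each is one molecule, a three-membered ring of C2, C4 and C5. Two bonds are new on that side, C2-C4 and C2-C5, and C4-C5 drops to a single bond. The changed group sits directly on C5, an atom whose bonds change: on an alkene carbon on the left-hand side, on a ring carbon on the right-hand side.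

Neither the kind of energy nor the level changes: each number is an electronic reaction energy at B3LYP-D3(BJ)/def2-SVP; the structures of reactants and products were optimised once, in the gas phase, and both media use them; one definition serves both members: right-hand side less left-hand side, taken between the separate, relaxed molecules of the two sides; reaction energies are ranked with their signs, the more negative being the lower, and not ranked at 1.0 kcal/mol or less apart.

For the reaction energy in the gas phase the calculation returns -52.0 kcal/mol for the bromo member and -55.8 kcal/mol for the methoxymethyl member: the methoxymethyl member is lower in reaction energy by 3.8 kcal/mol.

The bromo member has a reaction energy of -51.8 kcal/mol in a conductor-like polarizable continuum model of acetonitrile, the methoxymethyl member one of -55.5 kcal/mol, so that the methoxymethyl member lies 3.7 kcal/mol lower.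

Subtracting the bromo member's reaction energy from the methoxymethyl member's gives the energy of a formal exchange: the methoxymethyl member's reaction forwards, the bromo member's backwards.

The step from the gas phase to the conductor-like model of acetonitrile changes the reaction energy of the bromo member by +0.2 kcal/mol and that of the methoxymethyl member by +0.3 kcal/mol; the difference reads -3.8 kcal/mol in the gas phase and -3.7 kcal/mol in the conductor-like model of acetonitrile and so changes by 0.1 kcal/mol.

From 78 reactions of this class 106 pairs were formed and counted: 0.2 kcal/mol is the median size of a difference's change, 0.4 kcal/mol that of a reaction energy's shift; in eight pairs out of ten the change is 0.5 kcal/mol or less; for the 65 pairs that can be ranked in the gas phase, the ranking in the conductor-like model of acetonitrile is the same in 64, reversed in none and too close to call in 1; this pair was itself counted.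

If the pair is a new one of this class, carry the difference in the gas phase over unchanged; eight times out of ten the difference in the conductor-like model of acetonitrile lies within 0.5 kcal/mol of that; of the 65 ranked pairs the ranking survives in 64; single reaction energies are shifted at least twice as much, 0.4 kcal/mol against 0.2 kcal/mol in the median; agreement between the two settings is counted; the accuracy of the continuum model is a separate matter.

This pair's own difference changes by 0.1 kcal/mol between the two settings, within the rule's 0.5 kcal/mol; the ranking is the same both times: the methoxymethyl member lies lower in the gas phase and in the conductor-like model of acetonitrile.

How often such an estimate holds was counted on some computed cases of the class; for further cases it may hold less often.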